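`CC(C)(C)[C:9]1=[C:5](C(=O)C(F)(F)F)[C:8](=[O:2])[C:1](=[O:10])[O:4]1>>CC(C)(C)[C:9]([C:5](C(=O)C(F)(F)F)=[C:8]=[O:2])=[O:4].[C-:1]#[O+:10]`

`CC(C)(C)[C:9]1=[C:5](c2ccco2)[C:8](=[O:2])[C:1](=[O:10])[O:4]1>>CC(C)(C)[C:9]([C:5](c1ccco1)=[C:8]=[O:2])=[O:4].[C-:1]#[O+:10]`

Each of the two reactions drawn here, read from left to right, is a loss of carbon monoxide from a furan-2,3-dione to an alpha-oxoketene.

The single change between the two structures is the group on C5: a trifluoroacetyl group in the trifluoroacetyl member, a 2-furyl group in the 2-furyl member. Each reactant contains a five-membered ring with two adjacent carbonyl groups and one carbon-carbon double bond. The ring runs from O4 through C1, C8, C5 and C9 back to O4. C1 carries the exocyclic oxygen O10, C8 carries the exocyclic oxygen O2, and C9 carries a tert-butyl group in both members. The trifluoroacetyl group is bonded to C5 through its carbonyl carbon, the 2-furyl group through the furan carbon next to the furan oxygen. In both members two bonds break, O4-C1 and C1-C8, and no bond forms between atoms that were previously unconnected. C1 departs with O10 as carbon monoxide, in which C1-O10 is drawn as a triple bond. In the open chain that remains, O4-C9 rises to a double bond, C8-C5 rises to a double bond, and C5-C9 drops to a single bond. C5 belongs to neither breaking bond; it is bonded directly to C8, an atom of the breaking bond C1-C8. The organic product carries a ketene unit, C5, C8 and O2, with the changed group on C5 and a tert-butyl ketone at C9.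

Each structure is the one optimised at B3LYP-D3(BJ)/def2-SVP, whatever the level of its energy; the zero of both barriers is the reactant at its lowest located minimum; which barrier is the lower is said only for gaps over 1.0 kcal/mol; all barriers here are electronic energies in the gas phase.

At B3LYP-D3(BJ)/def2-SVP one finds a barrier of 31.3 kcal/mol for the trifluoroacetyl member and of 34.8 kcal/mol for the 2-furyl member, a gap of 3.5 kcal/mol with the trifluoroacetyl member as the lower.

The trifluoroacetyl member's barrier stands at 29.8 kcal/mol and the 2-furyl member's at 31.5 kcal/mol at ωB97M-V/def2-TZVP: the two lie 1.7 kcal/mol apart, and the trifluoroacetyl member has the lower barrier.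

The trifluoroacetyl member's barrier moves by -1.5 kcal/mol from B3LYP-D3(BJ)/def2-SVP to ωB97M-V/def2-TZVP, the 2-furyl member's by -3.3 kcal/mol; taken as the 2-furyl member's barrier less the trifluoroacetyl member's, the gap is +3.5 kcal/mol at B3LYP-D3(BJ)/def2-SVP and +1.7 kcal/mol at ωB97M-V/def2-TZVP, a move of 1.8 kcal/mol.

Over 345 counted pairs, made of 238 reactions of this class, the sizes of the moves have these medians: 0.7 kcal/mol for a barrier, 0.5 kcal/mol for a gap; for eight of ten gaps the move is 1.9 kcal/mol or less; 196 of the pairs have a gap that is called at B3LYP-D3(BJ)/def2-SVP: at ωB97M-V/def2-TZVP the order is kept in 171 of these, turned round in 2 and too close to call in 23; the count takes in this pair too.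

With a further pair of the class in view, the estimate of the gap at ωB97M-V/def2-TZVP is the gap at B3LYP-D3(BJ)/def2-SVP, to within 1.9 kcal/mol in eight cases of ten; a single barrier moves further, though by less than twice as much: 0.7 kcal/mol in the median against 0.5 kcal/mol; how true either level is lies outside these numbers.

Worked on this pair: a move of 1.8 kcal/mol, within the allowance of 1.9 kcal/mol; the pair's order holds: the trifluoroacetyl member has the lower barrier at B3LYP-D3(BJ)/def2-SVP and at ωB97M-V/def2-TZVP.

How often such an estimate holds was counted on some computed cases of the class; for further cases it may hold less often.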